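`COC[C@@H]1[C@H](C(=O)OC)[C@@H:6]2[N:4]=[N:9][C@@:8]1(C)[N:3]=[N:5]2`

Start with what you can read off the drawing. C8 carries a methyl group and is joined to the carbon that bears the methoxymethyl group. C6 carries a hydrogen and is joined to the carbon that bears the ester group. Three bridges run between C6 and C8: the two ring carbons, the pair N4 and N9, and the pair N3 and N5. Here is the reaction as drawn: `COC[C@@H]1[C@H](C(=O)OC)[C@@H:6]2[N:4]=[N:9][C@@:8]1(C)[N:3]=[N:5]2>>COC[C@@H]1[C@H](C(=O)OC)[CH:6]=[N:4][N:9]=[C:8]1C.[N:5]#[N:3]`.

As drawn, from left to right, this step is a retro-Diels-Alder loss of dinitrogen from the bicyclic adduct of an azine and an alkene.

You can see which bonds must go. C8-N3 and N5-C6 break, so N3 and N5 leave as dinitrogen. C8-N9 and C6-N4 each rise to a double bond, N3-N5 rises to a triple bond, and N4-N9 drops to a single bond.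

What should you expect from these structures? The forecaster reasoned that the departure of so stable a diatomic should release a great deal of energy. A fragmentation with that driving force should have a transition state that looks like the reactant, so the position should be early. The forecaster reasoned that weak bridging bonds should ease the climb, and it thought some energy would still be needed to start breaking two bonds. The forecaster reasoned that the methyl group should make C8-N3 the weaker of the two breaking bonds. It expected C8-N3 to lengthen ahead of N5-C6, and it pictured a path in one stage.

Now let us walk the path from the reactant end. Keep in mind that energies are given in electronic energy at B3LYP-D3(BJ)/def2-SVP in the gas phase, unless something else is named, and a barrier is counted from the minimum at the reactant end of the path. For the bonds, bond orders are Wiberg bond orders in the IAO basis.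

Where does the transition state lie? The transition state lies at 29% of the stretch of the path in which the bonds change. And how far have the two breaking bonds gone by then? The blind forecast that the transition state would be early does not hold: the two breaking bonds have made 42% of their change in bond order at the transition state, on average: by that measure (under 40% early, over 60% late) it is central; where it lies on the way, in per cent of the stretch, is another measure.

For the climb to the transition state the calculation gives a 12.1 kcal/mol barrier in electronic energy above the minimum at the reactant end of the path at ωB97M-V/def2-TZVP//B3LYP-D3(BJ)/def2-SVP in the gas phase. Beside it stands a 9.3 kcal/mol barrier in electronic energy above the minimum at the reactant end of the path at B3LYP-D3(BJ)/def2-SVP in the gas phase. The blind forecast of 16.0 kcal/mol for the barrier in electronic energy above the minimum at the reactant end of the path at B3LYP-D3(BJ)/def2-SVP in the gas phase came out 6.7 kcal/mol too high.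

Do C8-N3 and N5-C6 part one after the other, or as a pair? The blind forecast that C8-N3 would change before N5-C6 along the path does not hold: along the path C8-N3 and N5-C6 change together. At the transition state, C8-N3 and N5-C6 are about equally far along.

Take C8-N3 and N5-C6 again further along the path: at 51% of the stretch of the path in which the bonds change the electronic energy at B3LYP-D3(BJ)/def2-SVP in the gas phase is 1.9 kcal/mol above the minimum at the reactant end of the path, with C8-N3 at 2.04 Å (bond order 0.26), N5-C6 at 2.04 Å (0.26). Stay with the same two bonds, C8-N3 and N5-C6, for the next look: at 99% of that stretch the energy is -19.3 kcal/mol, with C8-N3 at 2.45 Å (bond order 0.05), N5-C6 at 2.50 Å (0.05).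

The point at 99% of that stretch is not the path's end: its energy stands 19.1 kcal/mol above the minimum at the product end of the path. The step has a reaction energy in electronic energy between the minima at the two ends of the path at B3LYP-D3(BJ)/def2-SVP in the gas phase that comes to -38.4 kcal/mol.

How many stages does the path have? The blind forecast that the path would run in one stage holds: the path has a single stage.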